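`[CH2:8]=[S+:5][O-:4].C[C:3](C)=[CH:9]c1ncco1>>C[C:3]1(C)[O:4][S:5][CH2:8][C@@H:9]1c1ncco1`

`[CH2:8]=[S+:5][O-:4].C[C:3](C)=[CH:9]c1cccnc1>>C[C:3]1(C)[O:4][S:5][CH2:8][C@@H:9]1c1cccnc1`

Each of the two reactions drawn here, read from left to right, is a 1,3-dipolar cycloaddition of a sulfine (a thiocarbonyl oxide) to an alkene.

The single change between the two reactions is the ring on C9. The oxazol-2-yl member carries there a five-membered ring with one oxygen and one nitrogen, bonded through the carbon that stands between these two heteroatoms. The 3-pyridyl member carries a six-membered ring with one nitrogen, bonded through a carbon separated from that nitrogen by one ring carbon. This ring sits directly on a reacting atom: C9 gains a bond in the cycloaddition. All else is shared. The sulfine is a chain of three atoms, the methylene carbon C8, the sulfur S5 and the oxygen O4, with C8-S5 drawn as a double bond, a formal positive charge on S5 and a formal negative charge on O4. In the alkene, C3 carries two methyl groups and C9 carries one hydrogen beside the ring. Two bonds form: C8-C9 and O4-C3. C8-S5 drops to a single bond, and C9-C3 drops to a single bond. Each product is a five-membered ring of C3, O4, S5, C8 and C9, uncharged, with sulfur bonded to oxygen and to the methylene carbon, and with the varied ring on the stereocentre C9.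

A gap is called only where it is larger than 1.0 kcal/mol; electronic energy and the gas phase apply to every barrier here; the two barriers have the same kind of zero: the separated molecules; each structure is the one optimised at B3LYP-D3(BJ)/def2-SVP, whatever the level of its energy.

The oxazol-2-yl member comes to a barrier of 17.9 kcal/mol at B3LYP/def2-SVP, the 3-pyridyl member to one of 17.3 kcal/mol; the gap, 0.6 kcal/mol, is too close to call.

At B3LYP-D3(BJ)/def2-SVP the barrier is 8.6 kcal/mol for the oxazol-2-yl member and 7.4 kcal/mol for the 3-pyridyl member: the two lie 1.2 kcal/mol apart, and the 3-pyridyl member has the lower barrier.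

Going from B3LYP/def2-SVP to B3LYP-D3(BJ)/def2-SVP, the barrier of the oxazol-2-yl member moves by -9.3 kcal/mol, that of the 3-pyridyl member by -9.9 kcal/mol: the gap (the 3-pyridyl member's barrier less the oxazol-2-yl member's) goes from -0.6 kcal/mol to -1.2 kcal/mol and so moves by 0.6 kcal/mol.

With 435 pairs of 354 reactions of this class counted, the median size of a barrier's move is 10.2 kcal/mol, that of a gap's move 0.6 kcal/mol; 1.1 kcal/mol or less is the move of eight gaps in ten; where the gap is called at B3LYP/def2-SVP, in 280 pairs, the order holds at B3LYP-D3(BJ)/def2-SVP in 250, turns in none and is too close to call in 30; this pair is one of those counted.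

Where a further pair of the class comes in, the gap at B3LYP/def2-SVP stands for the gap at B3LYP-D3(BJ)/def2-SVP, give or take 1.1 kcal/mol in eight cases of ten; against a gap's 0.6 kcal/mol, a barrier's own median move is 10.2 kcal/mol: twice as much or more; these numbers leave aside how near either level comes to the truth.

This pair's own move of the gap, 0.6 kcal/mol, lies within the 1.1 kcal/mol that covers eight cases of ten; too close to call at B3LYP/def2-SVP, the pair's order is called at B3LYP-D3(BJ)/def2-SVP: the 3-pyridyl member has the lower barrier.

How often such an estimate holds was counted on some computed cases of the class; for further cases it may hold less often.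

The def2-SVP basis is too small for the bonds of oxidised sulfur. The barriers are better taken from ωB97M-V/def2-TZVP, which on the same geometries gives 18.5 kcal/mol for the oxazol-2-yl member and 18.2 kcal/mol for the 3-pyridyl member.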